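Which bonds are new in the step `C1CC1[N+:6](=[CH2:2])[O-:4].CC[C:5](C(F)(F)F)=[O:3]>>CC[C@:5]1(C(F)(F)F)[O:4][N:6](C2CC2)[CH2:2][O:3]1`, which are gone, and between which labelled atoms?

On the left, the nitrone `[CH2:2]=[N+:6]([O-:4])C1CC1` carries a cyclopropyl group on N6, and a methylene end, C2, is joined to N6 by a double bond. N6 bears the positive formal charge and its oxygen, O4, the negative one. The partner `CC[C:5](=[O:3])C(F)(F)F` is a ketone: C5 bears an ethyl group and a trifluoromethyl group and is joined to O3 by a double bond.

As drawn, from left to right, this step is a 1,3-dipolar cycloaddition of a nitrone to a carbonyl group.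

The right side is one molecule, `CC[C@@:5]1(C(F)(F)F)[O:3][CH2:2][N:6](C2CC2)[O:4]1`, which contains a five-membered ring of C5, O4, N6, C2 and O3. C2-O3 forms between the methylene carbon of the nitrone and the carbonyl oxygen of the ketone, and O4-C5 forms between the nitrone oxygen and the carbonyl carbon. C2-N6 drops to a single bond, and O3-C5 drops to a single bond. No bond drawn on the left is gone altogether. The product is drawn with no formal charges. C5 now carries four different groups, the ethyl group, the trifluoromethyl group, O3 and O4, and it is drawn with one configuration.

The comparison is of electronic energies in the gas phase; by reaction energy is meant the difference between the separate, relaxed molecules of the two sides; both levels are run on one set of geometries, from B3LYP-D3(BJ)/def2-SVP. The reaction energy of this step is -21.6 kcal/mol at B3LYP-D3(BJ)/def2-SVP, -25.4 kcal/mol at ωB97M-V/def2-TZVP; the shift is -3.8 kcal/mol. Among the 36 steps counted for this class, the median shift is -4.2 kcal/mol, with eight of ten between -6.9 kcal/mol and -3.0 kcal/mol; this step, one of those counted, lies inside that span. As to a further step of the class, take 4.2 kcal/mol off the value at B3LYP-D3(BJ)/def2-SVP, and the result estimates that step's reaction energy at ωB97M-V/def2-TZVP; 2.7 kcal/mol is the margin, as far as that span reaches from the median; the margin is on the shift between the two levels alone, not on how accurate either level is. On this step: -21.6 kcal/mol less 4.2 kcal/mol gives -25.8 kcal/mol; the calculation at ωB97M-V/def2-TZVP has -25.4 kcal/mol, 0.4 kcal/mol away, inside the margin.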